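Student: If a paper quotes one barrier for this ring opening, what do I get for the same saddle point at other levels?

Tutor: Begin with the bonds. In `C[C@@H:8]1[C:7](=[O:2])C[CH2:1]1` the carbon C8 carries a methyl group and the hydrogen H8, and it is joined both to the carbonyl carbon C7 and to the methylene carbon C1. The molecule as drawn holds a ring of four carbons. On the way to `C[C+:8]=[C:7](C[CH3:1])[O-:2]` the bond C8-C1 breaks, so the drawn ring opens. The bond C8-H8 breaks too, and C1-H8 forms, which turns C1 into the end of an ethyl group. In the drawn product C7-O2 drops to a single bond, with a formal negative charge on O2, and C8-C7 rises to a double bond, with a formal positive charge on C8.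

At the saddle point C8, H8 and C1 form a ring of three atoms, and the carbonyl bond, which also changes, lies outside that ring. The saddle point and the minima on both sides of it were optimised at B3LYP-D3(BJ)/def2-SVP in the gas phase; every other level is a single point on those geometries.

What is open, then? How high is the barrier at the level of the geometries? What do the other two levels give? What does the dispersion term do?

A convention comes ahead of any energy: unless something else is named, an energy here is an electronic energy at B3LYP-D3(BJ)/def2-SVP in the gas phase, and a barrier is counted from the minimum at the reactant end of the path.

For the barriers, on the geometries optimised at B3LYP-D3(BJ)/def2-SVP, the saddle point's and those of the minima on both sides, the barrier in electronic energy above the minimum at the reactant end of the path in the gas phase comes to 69.5 kcal/mol at B3LYP-D3(BJ)/def2-SVP, 69.6 kcal/mol at B3LYP/def2-SVP and 72.9 kcal/mol at M06-2X/def2-TZVP.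

The reaction energies are a separate matter. The geometry's own level yields a reaction energy of 63.0 kcal/mol in electronic energy between the minima at the two ends of the path at B3LYP-D3(BJ)/def2-SVP in the gas phase. The single points give a reaction energy of 62.4 kcal/mol in electronic energy between the minima at the two ends of the path at B3LYP/def2-SVP//B3LYP-D3(BJ)/def2-SVP in the gas phase and a reaction energy of 66.6 kcal/mol in electronic energy between the minima at the two ends of the path at M06-2X/def2-TZVP//B3LYP-D3(BJ)/def2-SVP in the gas phase.

Now the shifts in the barrier. As for dispersion, at B3LYP-D3(BJ)/def2-SVP, in electronic energy, the D3(BJ) dispersion term moves the barrier, counted from the minimum at the reactant end of the path, by 0.1 kcal/mol, which counts as about the same. For the remaining level, set against B3LYP-D3(BJ)/def2-SVP, M06-2X/def2-TZVP//B3LYP-D3(BJ)/def2-SVP raises the barrier, counted from the minimum at the reactant end of the path, by 3.4 kcal/mol, both in electronic energy in the gas phase.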